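The forecaster pictured a hydride and a proton on the move the moment it saw these two structures. Put them on the board and follow along: partner A is `C[CH:3](N)[NH2:9]`, which bears C3, H3, H9 and N9, and partner B is `[H]/[N:1]=[CH:5]/C(=C)C`, which bears N1 and C5. C3 carries a methyl group, H3 and two nitrogens, one of them N9. C5 is doubly bonded to N1 and joined to a carbon with a methyl group and a methylene end.

What must happen to the atoms? H3-C5 and H9-N1 form, while C3-H3 and N9-H9 break. C3-N9 gains double-bond character and C5-N1 drops to a single bond. Count the atoms in the loop and you get a ring of six at the transition state: N1, C5, H3, C3, N9 and H9.

Now think the way the forecaster did, with nothing but those drawings in front of you. H3 would leave C3 as a hydride-like species and land on C5, while H9 would leave N9 as a proton and land on N1. How high should the barrier be? The forecaster reasoned that the two amino groups on C3 would push electron density toward the developing cationic center. That should ease the departure of H3. Still, the forecaster argued that two hydrogens moving in one cyclic arrangement would cost energy. It judged that a hydride leaving a carbon without anionic activation would add to that cost. And the transition state, where should it lie? The forecaster reasoned that the step would be exothermic overall, and it concluded that the transition state would be central. What of the proton at that point? The forecaster expected H9 to stay close to N9, and it expected the new bond to N1 to stay long.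

Now put the drawings down and turn to the calculation. One convention for everything that comes: barriers are counted from the complex of the two partners; unless something else is named they are given in electronic energy, in the gas phase, at M06-2X/def2-TZVP//B3LYP-D3(BJ)/def2-SVP. How far apart do the two ends of the path lie? Between them the calculation places a -12.8 kcal/mol reaction energy in electronic energy between the minima at the two ends of the path at M06-2X/def2-TZVP//B3LYP-D3(BJ)/def2-SVP in the gas phase. And how high is the climb? On the geometries optimised at B3LYP-D3(BJ)/def2-SVP, the saddle point's and those of the minima on both sides, the barrier in electronic energy above the complex of the two partners in the gas phase comes to 30.1 kcal/mol at B3LYP-D3(BJ)/def2-SVP, 37.7 kcal/mol at ωB97M-V/def2-TZVP and 36.2 kcal/mol at M06-2X/def2-TZVP. The blind forecast of 30.0 kcal/mol for the barrier in electronic energy above the complex of the two partners at M06-2X/def2-TZVP//B3LYP-D3(BJ)/def2-SVP in the gas phase lies 6.2 kcal/mol under the calculated value.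

What does the saddle point ask of each molecule? The electronic distortion energy of partner B at B3LYP-D3(BJ)/def2-SVP in the gas phase, 16.2 kcal/mol, is smaller than that of partner A, 41.6 kcal/mol. Set against those costs stands an electronic interaction energy of -31.7 kcal/mol between the two distorted partners at the transition state at B3LYP-D3(BJ)/def2-SVP in the gas phase.

Now look at the atoms that carry the hydrogens. Take N9-H9: the path opens with an N9-H9 distance of 1.02 Å at the reactant end of the path and reaches an N9-H9 distance of 1.15 Å at the transition state. The forecast of 1.15 Å for N9-H9 is exactly the calculated value and counts as a hit. Cross the ring to the other side of that hydrogen. Here the saddle point has an H9-N1 distance of 1.48 Å. The forecast of 1.35 Å for H9-N1 is 0.13 Å shorter than the calculated value. And the other hydrogen? The optimised structure has a C3-H3 distance of 1.46 Å with an H3-C5 distance of 1.33 Å.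

Before you read any electrons off this structure, a note on terms: the bond orders are of Wiberg's kind, in the IAO basis and the charges are IAO charges, at B3LYP-D3(BJ)/def2-SVP. How much charge crosses between the partners? Partner A has given up 0.29 e of charge at the transition state, and partner B has taken up 0.29 e of charge at the transition state. The two heavy-atom bonds of the ring show a bond order of 1.28 for C3-N9 at the transition state and a bond order of 1.37 for C5-N1. Now take the four bonds to hydrogen in turn. C3-H3 has made 58% of its change in bond order, and H3-C5 has made 55% of its change in bond order. N9-H9 has made 33% of its change in bond order, and H9-N1 has made 32% of its change in bond order. How many stages does the path have? Along the path the bonds change in one stage. On average the four forming and breaking bonds stand at 44% of their change in bond order at the transition state, with a synchronicity of 0.82 at the transition state. Last question: where on the path does the saddle point lie? The blind forecast that the transition state would be central holds: this is a central transition state.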